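On seeing `N#CC[N:1]=[N+:2]=[N-:3].CCO[C:4]1=[CH:7]CCC1>>CCO[C@@:4]12CCC[C@@H:7]1[N:1](CC#N)[N:2]=[N:3]2`, the forecaster thought both new bonds would form in the same transition state to different extents. As drawn, from left to right, this step is a 1,3-dipolar cycloaddition of an azide to an alkene. Partner A is `N#CC[N:1]=[N+:2]=[N-:3]`, which bears N1, N2 and N3, and partner B is `CCO[C:4]1=[CH:7]CCC1`, which bears C4 and C7. N1 carries the cyanomethyl group, and N2 stands between N1 and N3 in the chain of three nitrogens. C4 carries the ethoxy group and is doubly bonded to C7, which bears one hydrogen. Two bonds form, N1-C7 and N3-C4, and C7-C4 and N1-N2 drop to single bonds.

What has to be known before any length can be guessed? Above all, which end of each partner should be the more eager one. The forecaster reasoned that the ethoxy oxygen would push electron density onto C7. It expected the cyanomethyl group to leave the azide electron-poor, and mistook N1 for the electrophilic end and N3 for the nucleophilic end, though in an azide the substituted nitrogen is the nucleophilic end and the terminal nitrogen the electrophilic one. From that mistaken premise the forecaster reasoned that N1-C7 would be the more advanced bond. It argued that N3-C4 would stay longer because the ethoxy oxygen would stabilise positive character developing at C4.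

And how high should the barrier stand? The forecaster reasoned that the azide would have to bend and the double bond would have to pyramidalise, and it expected the ethoxy and cyanomethyl groups to lower that cost somewhat. Where on the path should the saddle point lie? From those forming bonds the forecaster concluded that the transition state would be central.

Each of these needs a number, and energy comes first. Here the level is ωB97M-V/def2-TZVP//B3LYP-D3(BJ)/def2-SVP in the gas phase, energies are told in electronic energy and a barrier is measured from the complex of the two partners, save where something else is named. How much does each partner pay to reach the shape it has at the saddle point? The electronic distortion energy of partner A at B3LYP-D3(BJ)/def2-SVP in the gas phase, 22.6 kcal/mol, is larger than that of partner B, 11.0 kcal/mol. Set against these stands an electronic interaction energy of -19.8 kcal/mol between the two distorted partners at the transition state at B3LYP-D3(BJ)/def2-SVP in the gas phase. How high is the barrier itself, and how much does it depend on the method? With the saddle point and the minima on both sides kept as optimised at B3LYP-D3(BJ)/def2-SVP, the barrier in electronic energy above the complex of the two partners in the gas phase comes to 21.5 kcal/mol at B3LYP-D3(BJ)/def2-SVP, 23.1 kcal/mol at B3LYP-D3(BJ)/def2-TZVP, 25.3 kcal/mol at M06-2X/6-31G(d), 25.6 kcal/mol at ωB97X-D/6-311+G(d,p) and 26.0 kcal/mol at ωB97M-V/def2-TZVP. The blind forecast of 24.0 kcal/mol for the barrier in electronic energy above the complex of the two partners at ωB97M-V/def2-TZVP//B3LYP-D3(BJ)/def2-SVP in the gas phase was 2.0 kcal/mol too low, which counts as a hit. Past the summit the path comes to a -30.1 kcal/mol reaction energy at ωB97M-V/def2-TZVP//B3LYP-D3(BJ)/def2-SVP in the gas phase, in electronic energy, between the minima at the two ends of the path.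

Does anything interrupt the way from one end to the other? The path runs in one stage, and along the path N1-C7 and N3-C4 change together.

Now the geometry, one forming bond at a time. The optimised structure has N1-C7 measuring 2.19 Å at the transition state. The forecast of 2.10 Å for N1-C7 was 0.09 Å too short, which counts as a hit. The second forming bond shows N3-C4 measuring 2.22 Å. The forecast of 2.40 Å for N3-C4 was 0.18 Å too long. Where do the two bonds finish? The product carries N1-C7 measuring 1.46 Å at the product end of the path and N3-C4 measuring 1.49 Å.

Lengths alone leave the next question open, and it needs a definition. The bond orders are of Wiberg's kind, in the IAO basis and the charges are IAO charges, at B3LYP-D3(BJ)/def2-SVP. How much bonding do the two new contacts carry? The calculation gives an N1-C7 bond order of 0.30 at the transition state and an N3-C4 bond order of 0.30. What of the bonds already in place? The same structure has an N1-N2 bond order of 1.38, an N2-N3 bond order of 2.09 and a C7-C4 bond order of 1.44. Has charge moved between the partners by this point? Partner A has taken up 0.17 e of charge at the transition state, and partner B has given up 0.17 e of charge at the transition state. One question remains, and it concerns the whole path: how far along it does the saddle point stand? The two forming bonds have made 31% of their change in bond order on average at the transition state. As to the place of the saddle point, the blind forecast that the transition state would be central does not hold: the saddle point is early.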